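I start with what is drawn. In `C[CH3:6]`, C6 carries a methyl group and H6. In `O=[N:8][NH:2]O`, N8 bears the doubly bonded oxygen, and N2 bears a hydroxyl group and a hydrogen of its own. N2 and N8 are joined to each other. On the other side I see `CCN=O` and `NO`.

Now I count the changes. C6-H6 breaks. N2-N8 breaks. H6-N2 forms. C6-N8 forms. That makes two bonds broken and two made, all in the same step. The saddle point has a ring of four reacting atoms: C6, H6, N2 and N8.

I fix the geometry next. The saddle point and the minima on both sides were optimised at B3LYP-D3(BJ)/def2-SVP. Every other level here is a single point on those geometries.

So I have three questions. How high is this saddle point? What does the dispersion term do to the barrier? How far does the number differ when I change the level?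

I need a convention before any energy. What follows is electronic energy at B3LYP-D3(BJ)/def2-SVP in the gas phase wherever nothing else is named, with each barrier counted from the separated molecules. I begin with the geometry's own level. The calculation finds a barrier in electronic energy above the separated molecules at B3LYP-D3(BJ)/def2-SVP in the gas phase that comes to 69.5 kcal/mol. Beside it I set a reaction energy of 15.6 kcal/mol in electronic energy between the separate, relaxed molecules of the two sides at B3LYP-D3(BJ)/def2-SVP in the gas phase.

Next I leave out the dispersion term and keep the basis set. This single point gives a barrier in electronic energy above the separated molecules at B3LYP/def2-SVP//B3LYP-D3(BJ)/def2-SVP in the gas phase that comes to 73.4 kcal/mol. For the two sides I get a reaction energy of 16.0 kcal/mol in electronic energy between the separate, relaxed molecules of the two sides at B3LYP/def2-SVP//B3LYP-D3(BJ)/def2-SVP in the gas phase. That settles my second question. At B3LYP-D3(BJ)/def2-SVP, in electronic energy, the D3(BJ) dispersion term lowers the barrier, counted from the separated molecules, by 3.9 kcal/mol.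

Now I change both functional and basis set. Here I have a barrier in electronic energy above the separated molecules at M06-2X/def2-TZVP//B3LYP-D3(BJ)/def2-SVP in the gas phase that comes to 80.2 kcal/mol. The two sides then give a reaction energy of 8.0 kcal/mol in electronic energy between the separate, relaxed molecules of the two sides at M06-2X/def2-TZVP//B3LYP-D3(BJ)/def2-SVP in the gas phase. I write down the shift. Going from B3LYP-D3(BJ)/def2-SVP to M06-2X/def2-TZVP//B3LYP-D3(BJ)/def2-SVP, in electronic energy in the gas phase, raises the barrier, counted from the separated molecules, by 10.7 kcal/mol.

One level remains. The step there has a barrier in electronic energy above the separated molecules at ωB97M-V/def2-TZVP//B3LYP-D3(BJ)/def2-SVP in the gas phase that comes to 80.0 kcal/mol. I note a reaction energy of 8.9 kcal/mol in electronic energy between the separate, relaxed molecules of the two sides at ωB97M-V/def2-TZVP//B3LYP-D3(BJ)/def2-SVP in the gas phase. I close with this shift too. Going from B3LYP-D3(BJ)/def2-SVP to ωB97M-V/def2-TZVP//B3LYP-D3(BJ)/def2-SVP, in electronic energy in the gas phase, raises the barrier, counted from the separated molecules, by 10.5 kcal/mol.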